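`C[Si:3](C)(C)[C:6](c1cccc(C(F)(F)F)c1)=[O:1]`

Notes to self on this one. Reading the reacting atoms off the drawing: Si3 carries three methyl groups and is bonded to C6, and C6 carries an aryl ring and is double-bonded to O1. The whole step as drawn: `C[Si:3](C)(C)[C:6](c1cccc(C(F)(F)F)c1)=[O:1]>>C[Si:3](C)(C)[O:1][C:6]c1cccc(C(F)(F)F)c1`. The step drawn here, read from left to right, is a 1,2-shift of silicon from carbon to oxygen in an acylsilane.

Left side: one neutral molecule, the acylsilane, with C6 as its carbonyl carbon. The aryl group on C6 is a benzene ring with a trifluoromethyl group at the meta position, counted from the ring carbon bonded to C6. Three neighbours on C6 here: Si3, O1 and that ring carbon. Four on Si3: the three methyl carbons and C6. One on O1: C6, through the double bond.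

Right side: one neutral molecule again, an isomer of the reactant, a siloxycarbene. C6 is drawn with two neighbours, O1 and the ring carbon, with no hydrogen on it, and two of its valences have no partner in the drawing. O1 now has two neighbours, Si3 and C6, which makes it the bridge between the silyl group and the carbene carbon. The silicon has the three methyl groups and O1 as its four neighbours.

Bond by bond: Si3-O1 is the new bond on the product side. Si3-C6 is gone. C6-O1 drops to a single bond. One bond forms and one breaks, and no atom enters or leaves the molecule.

One set of geometries, optimised at B3LYP-D3(BJ)/def2-SVP, serves both levels; each reaction energy is taken between the reactant and the product, each at its lowest located minimum; electronic energies in the gas phase are used throughout. At B3LYP/def2-SVP this step's reaction energy is 25.4 kcal/mol; at B3LYP-D3(BJ)/def2-SVP it is 28.4 kcal/mol; the shift is +3.0 kcal/mol. Among the 105 steps counted for this class, the shift has a median of +1.8 kcal/mol, eight of ten from +0.9 kcal/mol to +2.8 kcal/mol; this step is among those counted and lies over that span. For a further step in this class, its reaction energy at B3LYP/def2-SVP plus 1.8 kcal/mol stands for the one at B3LYP-D3(BJ)/def2-SVP, allowing 1.0 kcal/mol, as far as that span reaches from the median; that margin is on the change of level alone. Worked on this step, 25.4 kcal/mol plus 1.8 kcal/mol makes 27.2 kcal/mol; the calculation at B3LYP-D3(BJ)/def2-SVP has 28.4 kcal/mol; the two values lie 1.2 kcal/mol apart, outside the margin.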